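`C[C:3]1=[CH:8][CH:5]=[CH:2]C1.O=[N+]([O-])[CH:6]=[CH2:4]`

What does changing the group on C6 from nitro to formyl do to the cycloaddition of the diene `C[C:3]1=[CH:8][CH:5]=[CH:2]C1` with a terminal alkene?

In both members C3 of the diene carries a methyl group, and C2, the other end of the diene, carries only hydrogen. The alkene is `[CH2:4]=[CH:6][N+](=O)[O-]` in the nitro member and `[CH2:4]=[CH:6]C=O` in the formyl member: C4 is its methylene end and C6 bears the group that varies. Two bonds form, C3-C6 and C2-C4. The varied group sits on an atom that gains a bond, and that bond ends on the methyl-bearing C3.

The forecaster reasoned that the nitro group would pull harder on the double bond than the formyl group. It expected the empty orbital of the alkene to lie lower with nitro and the frontier gap with the diene to be narrower. The forecaster judged that a single carbonyl would fall short of that pull. The nitro group was expected to be somewhat broader and to give a little of this back beside the methyl on C3. The forecaster concluded that the nitro member would have the lower barrier and estimated the gap between the two.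

Unless something else is named, an energy here is an electronic energy at ωB97M-V/def2-TZVP on geometries from B3LYP-D3(BJ)/def2-SVP in the gas phase, and a barrier is counted from the separated molecules. Each member's transition state is the exo one; the endo paths are not compared here. On the ranking of the two barriers, the blind forecast that the nitro member would have the lower barrier holds: the barrier in electronic energy above the separated molecules at ωB97M-V/def2-TZVP//B3LYP-D3(BJ)/def2-SVP in the gas phase for the formyl member, 12.3 kcal/mol, is higher than that for the nitro member, 9.7 kcal/mol. In the calculation, the barrier in electronic energy above the separated molecules at ωB97M-V/def2-TZVP//B3LYP-D3(BJ)/def2-SVP in the gas phase of the formyl member lies 2.6 kcal/mol above that of the nitro member. The blind forecast of 3.0 kcal/mol for the gap by which the nitro member would lie below the other, both barriers taken in electronic energy above the separated molecules at ωB97M-V/def2-TZVP//B3LYP-D3(BJ)/def2-SVP in the gas phase, came out 0.4 kcal/mol too large, which counts as a hit.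

The transition states come next, and the bonds to inspect are C3-C6, at the carbon bearing the varied group, and C2-C4. By bond order is meant the Wiberg bond order in the IAO basis, at B3LYP-D3(BJ)/def2-SVP. In the optimised structures, C3-C6 at the transition state of the nitro member, 2.63 Å, is longer than C2-C4, 2.01 Å, and C2-C4 at the transition state of the formyl member, 2.02 Å, is shorter than C3-C6, 2.61 Å. For each member separately, C2-C4 is further along than C3-C6 at the transition state of the nitro member, and at the transition state of the formyl member, C2-C4 is further along than C3-C6. Set side by side, the two members are about the same in the C3-C6 distance, the C2-C4 distance and the mean share of their change in bond order that the two forming bonds have made, all at the transition state. Along the reaction path, the transition state is early in both members. The evenness of the two bonds' change comes out as a synchronicity of 0.56 at the transition state of the nitro member and a synchronicity of 0.61 at the transition state of the formyl member.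

Where the step ends, the reaction energy in electronic energy between the separate, relaxed molecules of the two sides at ωB97M-V/def2-TZVP//B3LYP-D3(BJ)/def2-SVP in the gas phase for the nitro member, -34.8 kcal/mol, is lower than that for the formyl member, -28.2 kcal/mol. The last question is how far the effect hangs on the method. The barrier in electronic energy above the separated molecules at B3LYP-D3(BJ)/def2-SVP in the gas phase for the formyl member, 5.2 kcal/mol, is higher than that for the nitro member, 1.3 kcal/mol.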